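`N#CC[C:5]1=[CH:4][C@@H:8](c2ccccc2)[N:2]=[N:9][CH2:1]1`

Notes to self on this one. C8 carries the phenyl group and is bonded to N2. C1 is a methylene bonded to N9, and N2 and N9 share a double bond. C5 carries the cyanomethyl group and a double bond to C4, and C4 is bonded to C8. The ring has six atoms.

The step as drawn: `N#CC[C:5]1=[CH:4][C@@H:8](c2ccccc2)[N:2]=[N:9][CH2:1]1>>N#CC[C:5](/[CH:4]=[CH:8]\c1ccccc1)=[CH2:1].[N:2]#[N:9]`

As drawn, from left to right, this step is a retro-Diels-Alder loss of dinitrogen from a 3,6-dihydropyridazine to a diene.

C8-N2 and C1-N9 break. C5-C1 rises to a double bond, and so does C8-C4. C4-C5 drops to a single bond, and N9-N2 rises to the triple bond of free dinitrogen.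

The forecaster reasoned that losing dinitrogen should be especially favourable, since a very stable small molecule would form and the diene would be well conjugated with the phenyl ring. The forecaster reasoned that the two carbon-nitrogen bonds would have to lengthen before the triple bond and the diene could develop, and that this would cost energy at the saddle point. It reasoned that the phenyl group on C8 should ease this somewhat by stabilising partial radical or allylic character there.

How high is the climb? For all the energies in these notes, barriers are counted from the reactant at its lowest located minimum; unless something else is named they are given in electronic energy, in the gas phase, at ωB97M-V/def2-TZVP//B3LYP-D3(BJ)/def2-SVP. The calculation gives a 14.2 kcal/mol barrier in electronic energy above the reactant at its lowest located minimum at ωB97M-V/def2-TZVP//B3LYP-D3(BJ)/def2-SVP in the gas phase. The blind forecast of 30.0 kcal/mol for the barrier in electronic energy above the reactant at its lowest located minimum at ωB97M-V/def2-TZVP//B3LYP-D3(BJ)/def2-SVP in the gas phase lies 15.8 kcal/mol over the calculated value.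

Now the kind of energy. Adding the zero-point term leaves a 12.3 kcal/mol barrier in electronic energy with zero-point energy above the reactant at its lowest located minimum at ωB97M-V/def2-TZVP//B3LYP-D3(BJ)/def2-SVP in the gas phase.

The enthalpy of activation is the heat content of the saddle point minus that of the reactant, with zero-point and thermal vibrational energy included. For this step it stands as a 12.4 kcal/mol barrier in enthalpy above the reactant at its lowest located minimum at ωB97M-V/def2-TZVP//B3LYP-D3(BJ)/def2-SVP in the gas phase.

Free energy comes next, with a 12.2 kcal/mol barrier in free energy (harmonic, 1 atm) above the reactant at its lowest located minimum at ωB97M-V/def2-TZVP//B3LYP-D3(BJ)/def2-SVP in the gas phase. The treatment of the low modes enters with a 12.2 kcal/mol barrier in free energy (low modes after Grimme, 1 atm) above the reactant at its lowest located minimum at ωB97M-V/def2-TZVP//B3LYP-D3(BJ)/def2-SVP in the gas phase. Switching the standard state brings a 12.2 kcal/mol barrier in free energy (harmonic, 1 M) above the reactant at its lowest located minimum at ωB97M-V/def2-TZVP//B3LYP-D3(BJ)/def2-SVP in the gas phase. Both changes at once bring a 12.2 kcal/mol barrier in free energy (low modes after Grimme, 1 M) above the reactant at its lowest located minimum at ωB97M-V/def2-TZVP//B3LYP-D3(BJ)/def2-SVP in the gas phase.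

Now the level of theory, on unchanged geometries. The barrier in electronic energy above the reactant at its lowest located minimum in the gas phase, always with the saddle point and the minima on both sides as optimised at B3LYP-D3(BJ)/def2-SVP, comes to 9.9 kcal/mol at B3LYP-D3(BJ)/def2-SVP, 14.0 kcal/mol at PBE0-D3(BJ)/def2-SVP, 12.7 kcal/mol at PBE0-D3(BJ)/def2-TZVP, 14.6 kcal/mol at ωB97X-D/def2-TZVP and 14.2 kcal/mol at ωB97M-V/def2-TZVP. Read against the starting point, going from B3LYP-D3(BJ)/def2-SVP to PBE0-D3(BJ)/def2-SVP//B3LYP-D3(BJ)/def2-SVP, in electronic energy in the gas phase, raises the barrier, counted from the reactant at its lowest located minimum, by 4.1 kcal/mol. Likewise, going from B3LYP-D3(BJ)/def2-SVP to PBE0-D3(BJ)/def2-TZVP//B3LYP-D3(BJ)/def2-SVP, in electronic energy in the gas phase, raises the barrier, counted from the reactant at its lowest located minimum, by 2.8 kcal/mol. The third comparison: going from B3LYP-D3(BJ)/def2-SVP to ωB97X-D/def2-TZVP//B3LYP-D3(BJ)/def2-SVP, in electronic energy in the gas phase, raises the barrier, counted from the reactant at its lowest located minimum, by 4.7 kcal/mol.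

Where does the step lead? The path closes with a reaction energy of -36.8 kcal/mol in electronic energy between the minima at the two ends of the path at ωB97M-V/def2-TZVP//B3LYP-D3(BJ)/def2-SVP in the gas phase. The geometry's own level has a reaction energy of -33.0 kcal/mol in electronic energy between the minima at the two ends of the path at B3LYP-D3(BJ)/def2-SVP in the gas phase. The step also has a reaction energy of -35.8 kcal/mol in electronic energy between the separate, relaxed molecules of the two sides at ωB97M-V/def2-TZVP//B3LYP-D3(BJ)/def2-SVP in the gas phase. For the overall energy balance, the blind forecast of -40.0 kcal/mol for the reaction energy in electronic energy between the separate, relaxed molecules of the two sides at ωB97M-V/def2-TZVP//B3LYP-D3(BJ)/def2-SVP in the gas phase lies 4.2 kcal/mol under the calculated value.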